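What kind of step starts from these two molecules at the reactant end of the path: `CC(=O)[CH:7]=[N+:3]=[N-:9].c1coc(C[C:4]#[CH:6])n1>>CC(=O)[C@H:7]1[N:3]=[N:9][CH:6]=[C:4]1Cc1ncco1`?

As drawn, from left to right, this step is a 1,3-dipolar cycloaddition of a diazo compound to an alkyne.

At the reactant end, every bond stands as drawn on the left, so read that side atom by atom. In the diazo compound `CC(=O)[CH:7]=[N+:3]=[N-:9]`, C7 carries the carbonyl group and one hydrogen and is double-bonded to N3, and N3 is double-bonded to the terminal N9, with a positive formal charge on N3 and a negative one on N9. In the alkyne `[CH:6]#[C:4]Cc1ncco1`, C6 is the terminal carbon with its hydrogen, triple-bonded to C4, and C4 carries a methylene group. That methylene group leads to a five-membered ring holding one oxygen and one nitrogen.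

Two bonds form as drawn, C7-C4 and N9-C6. The product `CC(=O)[C@H:7]1[N:3]=[N:9][CH:6]=[C:4]1Cc1ncco1` carries a new five-membered ring. Around that ring C7-N3 drops to a single bond, and C4-C6, a triple bond on the left, is a double bond on the right. At the transition state the reacting atoms form a ring of five atoms, and the carbonyl group on C7 is s-trans, its oxygen on the side of its bond to C7 away from the double bond C7-N3. Two things stay open: where the transition state lies and how high it stands.

Two conventions come in here. Energies are given in electronic energy at B3LYP-D3(BJ)/def2-SVP in the gas phase, unless something else is named, and a barrier is counted from the complex of the two partners. Also, by bond order is meant the Wiberg bond order in the IAO basis, by charge the IAO charge.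

Where do C7-C4 and N9-C6 stand partway up the path? Once 25% of the stretch of the path in which the bonds change lies behind, the electronic energy at B3LYP-D3(BJ)/def2-SVP in the gas phase has come to 20.9 kcal/mol above the complex of the two partners; C7-C4 measures 2.35 Å (bond order 0.19), N9-C6 measures 2.30 Å (0.21).

Where does the transition state lie? The transition state lies at 34% of the stretch of the path in which the bonds change.

How high does it stand? The saddle point carries a barrier of 22.1 kcal/mol above the complex of the two partners, in electronic energy at B3LYP-D3(BJ)/def2-SVP in the gas phase. Beside it stands a barrier of 23.7 kcal/mol above the complex of the two partners, in electronic energy at ωB97M-V/def2-TZVP//B3LYP-D3(BJ)/def2-SVP in the gas phase.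

How far have the two forming bonds come at that saddle point? The two forming bonds have made 29% of their change in bond order at the transition state, on average: by that measure (under 40% early, over 60% late) it is early; where it lies on the way, in per cent of the stretch, is another measure.

Now turn to C7-C4 and N9-C6 once more. Once 96% of the stretch of the path in which the bonds change lies behind, the electronic energy at B3LYP-D3(BJ)/def2-SVP in the gas phase has come to 31.2 kcal/mol below the complex of the two partners; C7-C4 measures 1.55 Å (bond order 0.96), N9-C6 measures 1.56 Å (1.02). The path goes on beyond the point at 96% of that stretch: the energy there is still 9.7 kcal/mol above the minimum at the product end of the path. The calculation gives a -40.9 kcal/mol reaction energy between the minima at the two ends of the path, in electronic energy at B3LYP-D3(BJ)/def2-SVP in the gas phase.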